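`N[N:7]1[C:3](=O)[CH2:8][CH2:1]1`

Two ring bonds have to go: C1-C8 breaks and N7-C3 breaks. That opens the four-membered lactam `N[N:7]1[CH2:1][CH2:8][C:3]1=O` into `[CH2:1]=[N:7]N` and `[CH2:8]=[C:3]=O`. In the drawn products C8-C3 rises to a double bond, and C1-N7 rises to a double bond as well. The labelled reaction is `N[N:7]1[C:3](=O)[CH2:8][CH2:1]1>>N[N:7]=[CH2:1].O=[C:3]=[CH2:8]`.

The one change is on C1. The hydrogen member carries two hydrogens there; the methyl member, `C[CH:1]1[CH2:8][C:3](=O)[N:7]1N`, has a methyl group in place of one of them. The group therefore stands directly on an atom that gives up a ring bond, and next to N7. What does it do to the height of the barrier? Which of the two breaking bonds has come further at the top, and where does the charge sit?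

For all that comes now, energies are given in electronic energy at ωB97M-V/def2-TZVP//B3LYP-D3(BJ)/def2-SVP in the gas phase, unless something else is named, and a barrier is counted from the minimum at the reactant end of the path. According to the calculation, going from the hydrogen member to the methyl member lowers the barrier in electronic energy above the minimum at the reactant end of the path at ωB97M-V/def2-TZVP//B3LYP-D3(BJ)/def2-SVP in the gas phase by 6.2 kcal/mol, from 71.3 kcal/mol to 65.1 kcal/mol.

Now the two transition states, where the reacting atoms form a ring of four atoms. A word on terms: by bond order is meant the Wiberg bond order in the IAO basis, by charge the IAO charge, at B3LYP-D3(BJ)/def2-SVP. The methyl group stands on C1. The bond to ask about at the start is C1-C8, set against its partner N7-C3. For the parent compound, at the transition state of the hydrogen member, N7-C3 is less advanced than C1-C8. For the substituted ring, at the transition state of the methyl member, N7-C3 is less advanced than C1-C8. Side by side, the two members are about the same in the share of its change in bond order that C1-C8 has made and the share of its change in bond order that N7-C3 has made, all at the transition state. As for the place along the path, the transition state is central in both members.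

The charges are the next thing to look at, beginning with the substituted carbon itself. The computed values show that the charge on C1 at the transition state of the hydrogen member, -0.03 e, is more negative than that at the transition state of the methyl member, 0.14 e. On its ring neighbour, the charge on N7 at the transition state of the hydrogen member, -0.14 e, is more positive than that at the transition state of the methyl member, -0.18 e. At the carbonyl carbon, the charge on C3 at the transition state of the methyl member, 0.37 e, is more negative than that at the transition state of the hydrogen member, 0.40 e. The carbon that parts from C1 is left, and there the charge on C8 at the transition state of the methyl member, -0.44 e, is more positive than that at the transition state of the hydrogen member, -0.48 e.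

Where does the step end? In the calculation the reaction energy in electronic energy between the minima at the two ends of the path at ωB97M-V/def2-TZVP//B3LYP-D3(BJ)/def2-SVP in the gas phase for the hydrogen member, 29.1 kcal/mol, and that for the methyl member, 28.6 kcal/mol, are about the same.

Which charge goes along with the barrier in this pair?

In this pair the lower barrier in electronic energy above the minimum at the reactant end of the path at ωB97M-V/def2-TZVP//B3LYP-D3(BJ)/def2-SVP in the gas phase goes with the less negative charge on C8 at the transition state.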